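In the reaction `C[C:8]([O:6][C@@H:5](c1ccc(C#N)cc1)[CH:7]=[CH2:1])=[CH2:4]>>C[C:8](=[O:6])[CH2:4][CH2:1]/[CH:7]=[CH:5]\c1ccc(C#N)cc1`, C5 carries a hydrogen, a phenyl ring with a cyano group in the para position, the oxygen O6 and the vinyl unit made of C7 and C1. O6 links C5 to C8, and C8 carries a methyl group and the methylene end C4. The two carbons at the outer ends of the chain, C4 and C1, each carry two hydrogens in the reactant. The aromatic ring, its cyano group and the methyl group keep their bonds on both sides of the arrow. Read from reactant to product, C4-C1 forms and O6-C5 breaks. C8-O6 and C5-C7 each rise to a double bond, whereas C4-C8 and C7-C1 each drop to a single bond. C8 thus ends as a ketone carbon, and C5 ends as a carbon of the new alkene, still bearing the aromatic ring.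

As drawn, from left to right, this step is a Claisen-type [3,3]-sigmatropic rearrangement of an allyl vinyl or allyl aryl ether, sulfide or amine.

At the saddle point the reacting atoms form a ring of six atoms, in a chair. The saddle point and the minima on both sides were optimised at B3LYP-D3(BJ)/def2-SVP in gas phase, and each other level named below is a single point on those structures. How high does the saddle point stand above the reactant, and how far does that number differ from level to level? What happens to the energy of the whole step across the same levels? Unless something else is named, an energy here is an electronic energy at B3LYP-D3(BJ)/def2-SVP in the gas phase and a barrier is counted from the reactant at its lowest located minimum.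

The shifts come before the barriers themselves. Two levels with names close to that of the geometry's own level open the series. For the first of them, in electronic energy in the gas phase, the change from B3LYP-D3(BJ)/def2-SVP to B3LYP/6-31G(d)//B3LYP-D3(BJ)/def2-SVP raises the barrier, counted from the reactant at its lowest located minimum, by 1.7 kcal/mol. For the second, in electronic energy in the gas phase, the change from B3LYP-D3(BJ)/def2-SVP to B3LYP-D3(BJ)/def2-TZVP//B3LYP-D3(BJ)/def2-SVP moves the barrier, counted from the reactant at its lowest located minimum, by 0.9 kcal/mol: the two values count as about the same. Three levels with other names remain. Taking these in turn, in electronic energy in the gas phase, the change from B3LYP-D3(BJ)/def2-SVP to M06-2X/def2-TZVP//B3LYP-D3(BJ)/def2-SVP raises the barrier, counted from the reactant at its lowest located minimum, by 7.3 kcal/mol. Next, in electronic energy in the gas phase, the change from B3LYP-D3(BJ)/def2-SVP to ωB97M-V/def2-TZVP//B3LYP-D3(BJ)/def2-SVP raises the barrier, counted from the reactant at its lowest located minimum, by 6.9 kcal/mol. Finally, in electronic energy in the gas phase, the change from B3LYP-D3(BJ)/def2-SVP to ωB97X-D/6-311+G(d,p)//B3LYP-D3(BJ)/def2-SVP raises the barrier, counted from the reactant at its lowest located minimum, by 5.2 kcal/mol.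

Now the barriers themselves, in the same order of levels. Keeping the structures of the saddle point and of the minima on both sides as B3LYP-D3(BJ)/def2-SVP gave them, the barrier in electronic energy above the reactant at its lowest located minimum in the gas phase is 25.4 kcal/mol at B3LYP-D3(BJ)/def2-SVP, 27.1 kcal/mol at B3LYP/6-31G(d), 24.5 kcal/mol at B3LYP-D3(BJ)/def2-TZVP, 32.7 kcal/mol at M06-2X/def2-TZVP, 32.3 kcal/mol at ωB97M-V/def2-TZVP and 30.6 kcal/mol at ωB97X-D/6-311+G(d,p).

The reaction energies remain, and they take the same order, from the geometry's own level onward. The step from the ether to the ketone has a reaction energy of -22.9 kcal/mol in electronic energy between the reactant and the product, each at its lowest located minimum at B3LYP-D3(BJ)/def2-SVP in the gas phase. Beside it stands a reaction energy of -24.5 kcal/mol in electronic energy between the reactant and the product, each at its lowest located minimum at B3LYP/6-31G(d)//B3LYP-D3(BJ)/def2-SVP in the gas phase. Then comes a reaction energy of -22.1 kcal/mol in electronic energy between the reactant and the product, each at its lowest located minimum at B3LYP-D3(BJ)/def2-TZVP//B3LYP-D3(BJ)/def2-SVP in the gas phase. The three levels with other names open with a reaction energy of -19.2 kcal/mol in electronic energy between the reactant and the product, each at its lowest located minimum at M06-2X/def2-TZVP//B3LYP-D3(BJ)/def2-SVP in the gas phase. Next comes a reaction energy of -20.9 kcal/mol in electronic energy between the reactant and the product, each at its lowest located minimum at ωB97M-V/def2-TZVP//B3LYP-D3(BJ)/def2-SVP in the gas phase. The series closes with a reaction energy of -24.2 kcal/mol in electronic energy between the reactant and the product, each at its lowest located minimum at ωB97X-D/6-311+G(d,p)//B3LYP-D3(BJ)/def2-SVP in the gas phase.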